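`Fc1cc(F)cc(C[S@@H+:1][SiH2-:3])c1`

The bonds to be made and broken here are Si3-H1 and S1-H1, in the reaction `Fc1cc(F)cc(C[S@@H+:1][SiH2-:3])c1>>Fc1cc(F)cc(C[S:1][SiH3:3])c1`. The step drawn here, read from left to right, is a shift of a hydrogen from sulfur to silicon in the Lewis adduct of a silylene with a single thiol molecule, the second half of the insertion into the S-H bond, computed in the gas phase. On the left stands `Fc1cc(F)cc(C[SH+:1][SiH2-:3])c1`, which bears two formal charges of opposite sign, a positive one on S1 and a negative one on Si3. S1 has three neighbours: the methylene carbon of a benzyl group, Si3 and H1. With three different substituents, S1 is drawn as a stereocentre in the adduct. Si3 has S1 and two hydrogens as its neighbours. The benzene ring of the benzyl group carries two fluorine atoms, each meta to the methylene carbon. On the right stands `Fc1cc(F)cc(C[S:1][SiH3:3])c1`, a neutral molecule with no formal charge on any atom. Here S1 has two neighbours, the methylene carbon and Si3, and carries no hydrogen. Si3 has four neighbours: S1, the two hydrogens it carried in the adduct, and the former H1. Si3-H1 is the new bond on the product side, and S1-H1 is lost. Reaction energies are differences between the reactant and the product, each at its lowest located minimum; the comparison is of electronic energies in the gas phase; one set of geometries, optimised at B3LYP-D3(BJ)/def2-SVP, serves both levels. At B3LYP-D3(BJ)/def2-SVP this step's reaction energy is -44.3 kcal/mol; at ωB97M-V/def2-TZVP it is -46.3 kcal/mol; that is a shift of -2.0 kcal/mol. Within the class, over 141 counted steps, the same change of level shifts the reaction energy by -1.7 kcal/mol in the median, by -2.5 kcal/mol to -0.9 kcal/mol in eight of ten; this step is among those counted and lies inside that span. For a further step in this class, take 1.7 kcal/mol off its reaction energy at B3LYP-D3(BJ)/def2-SVP to estimate the one at ωB97M-V/def2-TZVP, give or take 0.8 kcal/mol (how far that span reaches from its median); it is the shift's spread that the margin measures: how near either level comes to the true value is another matter. For this step the rule yields -44.3 kcal/mol less 1.7 kcal/mol, that is -46.0 kcal/mol; the calculation at ωB97M-V/def2-TZVP has -46.3 kcal/mol, a gap of 0.3 kcal/mol, inside the margin; taken over unchanged, the value at B3LYP-D3(BJ)/def2-SVP would lie 2.0 kcal/mol from the one at ωB97M-V/def2-TZVP.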